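Two bonds change in `CC(C)(C)[N+:1]([BH3-:4])=[C:3](C)C>>CC(C)(C)[N:1]([BH2:4])[CH:3](C)C`: H4-C3 forms and B4-H4 breaks. One hydrogen has to go from B4 across to C3, and C3-N1 drops to a single bond. N1 holds B4 and C3 as neighbours, and it carries a third group. That third group is what I vary. In one member it is tert-butyl. In the other it is pentafluorophenyl, with the reactant `[BH3-:4][N+:1](=[C:3](C)C)c1c(F)c(F)c(F)c(F)c1F`. I place the change now: it stands on N1, next to B4 and next to C3, the two atoms that trade H4. Everything else in the pair is the same.

Two things are open for me. What does the swap do to the barrier? What does it do to the transition state, bond by bond?

I start with the barrier, and I fix the terms for energies here. Energies are given in electronic energy at ωB97M-V/def2-TZVP//B3LYP-D3(BJ)/def2-SVP in the gas phase, unless something else is named, and a barrier is counted from the reactant at its lowest located minimum. Now the pair. Going from the tert-butyl member to the pentafluorophenyl member raises the barrier in electronic energy above the reactant at its lowest located minimum at ωB97M-V/def2-TZVP//B3LYP-D3(BJ)/def2-SVP in the gas phase by 7.4 kcal/mol, from 20.3 kcal/mol to 27.7 kcal/mol.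

I keep that number in mind and open the two transition states. By bond order is meant the Wiberg bond order in the IAO basis, by charge the IAO charge, at B3LYP-D3(BJ)/def2-SVP. Where on the path does each one stand? The transition state is early in both members.

Then the bonds, one at a time. H4 is drawn on B4 in the reactant. I take B4-H4 now. How far has it gone? The share of its change in bond order that B4-H4 has made at the transition state of the tert-butyl member, 19%, is larger than that at the transition state of the pentafluorophenyl member, 8%. Then H4-C3, the new bond. How far has that one come? The share of its change in bond order that H4-C3 has made at the transition state of the pentafluorophenyl member, 3%, is smaller than that at the transition state of the tert-butyl member, 11%. I set the two bonds against each other inside the pentafluorophenyl member. At the transition state of the pentafluorophenyl member, B4-H4 and H4-C3 are about equally far along.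

Now the charges, atom by atom, across the pair. What does the boron carry? The charge on B4 at the transition state of the tert-butyl member, -0.28 e, and that at the transition state of the pentafluorophenyl member, -0.29 e, are about the same. I take that as the finding and move on. Then the hydrogen in transit. The charge on H4 at the transition state of the pentafluorophenyl member, -0.02 e, is more negative than that at the transition state of the tert-butyl member, 0.01 e. The carbon that receives it shows a charge of 0.30 e on C3 at the transition state of the tert-butyl member and a charge of 0.32 e on C3 at the transition state of the pentafluorophenyl member.

Where does the step end? I write down the two products, `[BH2:4][N:1]([CH:3](C)C)C(C)(C)C` for tert-butyl and `[BH2:4][N:1](c1c(F)c(F)c(F)c(F)c1F)[CH:3](C)C` for pentafluorophenyl. Each has the former H4 on C3. The reaction energy in electronic energy between the separate, relaxed molecules of the two sides at ωB97M-V/def2-TZVP//B3LYP-D3(BJ)/def2-SVP in the gas phase for the pentafluorophenyl member, -27.0 kcal/mol, is higher than that for the tert-butyl member, -30.2 kcal/mol.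

One question remains for me to put to the pair. Does the barrier go along with the share of its change that B4-H4 has made?

In this pair the lower barrier in electronic energy above the reactant at its lowest located minimum at ωB97M-V/def2-TZVP//B3LYP-D3(BJ)/def2-SVP in the gas phase goes with the larger share of its change in bond order that B4-H4 has made at the transition state.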